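I start where the forecaster started. The forecaster thought of a hydrogen walking along a chain inside one molecule. I write the reactant down, `N/[N:7]=[C:2](\O)N=[CH2:1]`, and the product beside it, `N[NH:7][C:2](O)=[N+]=[CH-:1]`. H1 sits on C1, the terminal imine carbon. N7 is the hydrazone nitrogen at the other side of C2, and it carries an amino group. C2 carries a hydroxyl group. The bookkeeping is short. C1-H1 breaks. N7-H1 forms. In the product as drawn, C1 bears a formal negative charge and the nitrogen next to it a formal positive one.

Now the forecaster's chain of thought. The forecaster judged the charge-separated product to be much less stable than the neutral reactant. It reasoned that the negative carbon would get only weak support from the neighbouring cationic nitrogen. From that the forecaster inferred a transition state pushed toward the product side. The carbon-hydrogen bond should then already be stretched there, and the new nitrogen-hydrogen bond should be fairly well made. On the energy, the forecaster argued that pulling a hydrogen off an imine carbon would be costly. It thought nothing in the molecule would make that hydrogen acidic. The forecaster pictured N7 as an unwilling taker, with its lone pair mistakenly expected to be busy in the conjugated chain; on this imine-type nitrogen the lone pair lies in the plane, outside the π system. The amino and hydroxyl groups were thought to change nothing essential. The barrier was expected to sit where unassisted hydrogen shifts over such chains would sit.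

I move on to the computed path and take the geometry before anything else. I begin with the bond being made. The optimised saddle point has N7-H1 measuring 1.14 Å at the transition state, and at the far end I find N7-H1 measuring 1.05 Å at the product end of the path. The blind forecast of 1.28 Å for N7-H1 at the transition state was 0.14 Å too long, which counts as a hit.

Next the bond being given up. It starts with C1-H1 measuring 1.10 Å at the reactant end of the path, and the saddle point shows C1-H1 measuring 1.72 Å at the transition state. On this distance, the forecast of 1.42 Å for C1-H1 was 0.30 Å too short.

I check what kind of stationary point this is. It carries a single imaginary frequency of 646i cm-1. Which stretch is moving in that mode? Of the stretching of the two forming and breaking bonds in the imaginary mode, C1-H1 makes up 76%.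

How far have the two bonds come? I need a convention here: charges are IAO charges and bond orders are Wiberg bond orders in the IAO basis, at B3LYP-D3(BJ)/def2-SVP. Then N7-H1 has made 78% of its change in bond order at the transition state, and C1-H1 has made 77% of its change in bond order. I also note that along the path N7-H1 and C1-H1 change together. Regarding the place of the saddle point on the path, the blind forecast that the transition state would be late holds: the saddle point is late.

The charges are next. C1 goes from -0.08 e on C1 at the reactant end of the path to -0.28 e on C1 at the transition state. H1 goes from 0.13 e on H1 at the reactant end of the path to 0.24 e on H1 at the transition state.

Only the energies remain. I fix the convention: barriers are counted from the minimum at the reactant end of the path; unless something else is named they are given in electronic energy, in the gas phase, at ωB97M-V/def2-TZVP//B3LYP-D3(BJ)/def2-SVP. Between the two ends, the calculation gives a 43.8 kcal/mol reaction energy in electronic energy between the minima at the two ends of the path at ωB97M-V/def2-TZVP//B3LYP-D3(BJ)/def2-SVP in the gas phase. For the climb itself I look at all three methods, and with the saddle point and the minima on both sides kept as optimised at B3LYP-D3(BJ)/def2-SVP, the barrier in electronic energy above the minimum at the reactant end of the path in the gas phase comes to 48.0 kcal/mol at B3LYP-D3(BJ)/def2-SVP, 48.9 kcal/mol at M06-2X/def2-TZVP and 46.7 kcal/mol at ωB97M-V/def2-TZVP. For that height, the blind forecast of 62.0 kcal/mol for the barrier in electronic energy above the minimum at the reactant end of the path at ωB97M-V/def2-TZVP//B3LYP-D3(BJ)/def2-SVP in the gas phase was 15.3 kcal/mol too high.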